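The bonds to deal with in `C[C:1]1=[C:4](c2ccc(F)cc2)[CH2:9][C:6](=O)[O:2][CH2:8]1>>C[C:1]([C:4](c1ccc(F)cc1)=[CH2:9])=[CH2:8].O=[C:6]=[O:2]` are these: C9-C6 and C8-O2 break, C9-C4, C1-C8 and O2-C6 each rise to a double bond, and C4-C1 drops to a single bond. As drawn, from left to right, this step is a retro-hetero-Diels-Alder loss of carbon dioxide from a 3,6-dihydro-2-pyranone to a diene.

Walk round the starting material atom by atom, as with any ring on a drawing. It is a six-membered ring of five carbons and one oxygen: C1, C4, C9, C6, O2 and C8. C1 and C4 are the ring alkene, joined by the drawn double bond. C1 carries a methyl group, and C4 carries a para-fluorophenyl group. Next along from C4 comes C9, a ring methylene, and it is attached to C6. C6 is the carbonyl carbon of a cyclic ester: it holds a carbonyl oxygen outside the ring and O2 inside it. O2 is bonded to C8, a second ring methylene, and C8 is bonded to C1, which completes the ring.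

Each breaking bond therefore runs from a ring methylene into the ester group: C9-C6 on the carbon side, C8-O2 on the oxygen side. Both methylenes stand next to the alkene, C9 on C4 and C8 on C1. Cutting both bonds takes out C6 and O2 as one piece, with the carbonyl oxygen still on C6, and that piece is carbon dioxide. What stays behind is the four-carbon chain C9, C4, C1, C8, with a double bond at each end and a single bond in the middle. C9 and C8 end up as the methylene ends of the diene, and its two inner carbons carry the methyl group, on C1, and the para-fluorophenyl group, on C4. Both of these groups come through the step unchanged.

Every bond that gains order joins two atoms already bonded in the reactant. The one ring opens, and one molecule becomes two. How far have the two breaking bonds come at the saddle point, and where does this step stand among others of its class?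

A bond's progress is the share made of its change in Wiberg bond order from end to end of the path; the energies, electronic, in the gas phase, at B3LYP-D3(BJ)/def2-SVP, count from the minimum at the reactant end of the path. This step's barrier is 37.3 kcal/mol and its reaction energy -0.4 kcal/mol. The saddle point has C9-C6 at 1.71 Å (bond order 0.67) and C8-O2 at 2.26 Å (bond order 0.25). On the mean the two breaking bonds have come 52% of their way at the saddle point; the 409 steps of its class computed alike show a median of 53%, eight of ten between 50% and 56%: this step lies inside that span. These steps split at their median reaction energy, -0.4 kcal/mol: the half with the lower reaction energies has its saddle points at a median of 53%, the other half at 54%: within a point of each other: in this class the two halves do not part; this step is of the half with the lower reaction energies. Three classes computed alike, in the order of their median reaction energies, each with that median and with the median of how far the bonds have come at its saddle points: 67 steps of the kind a diimide reduction of an alkyne: -89.5 kcal/mol, 15%; 165 steps of the kind a hetero-Diels-Alder reaction of a heterodiene with an alkene: -29.0 kcal/mol, 35%; this step's own class, 409 steps: -0.4 kcal/mol, 53%. Of every 100 steps of this step's class 0 have the bond in C9-C6's place further along at the saddle point, 100 the one in C8-O2's place, and in 0 the two are level or no call can be made; in this step C8-O2 is the further along. Eight of ten or more of the steps of this step's class keep within 3 points of its median; allow for as much on a next step of the class.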